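Which groups sit at the reacting atoms? In `C1CO[B:4]([CH2:8][CH:9]=[CH2:3])O1` the boron atom B4 carries two ring oxygens and the methylene carbon C8. Those two oxygens belong to a five-membered ring, closed by an unlabelled two-carbon bridge. C8 is bonded to C9, a carbon with one hydrogen, and C9 is double-bonded to the terminal methylene carbon C3. In `CCC[CH:7]=[O:6]` the carbonyl carbon C7 bears one hydrogen and an unbranched propyl chain, and O6 is double-bonded to C7 and carries nothing else.

What do the two molecules give as drawn? Their product is `CCC[C@@H:7]([CH2:3][CH:9]=[CH2:8])[O:6][B:4]1OCCO1`. As drawn, from left to right, this step is an allylboration of an aldehyde.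

Which bonds change between the labelled atoms? Two bonds form: C3-C7 joins the terminal carbon of the allyl unit to the carbonyl carbon, and B4-O6 joins boron to the carbonyl oxygen. One bond breaks: C8-B4 is lost. The remaining three changes are changes of drawn order: C9-C8 rises to a double bond, C3-C9 drops to a single bond, and O6-C7 drops to a single bond.

What is new in the product? C7 is now a stereocentre bearing O6, C3, the propyl chain and one hydrogen. B4 keeps its five-membered ring and has O6 as its third oxygen. C8 is now the terminal methylene carbon of the new double bond.

What shape do the reacting atoms take at the saddle point? In the calculation C3, C7, O6, B4, C8 and C9 form a ring of six atoms, and that ring is a boat.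

Gas phase, electronic energies, barriers from the separated molecules; the geometries come from B3LYP-D3(BJ)/def2-SVP. Between M06-2X/def2-TZVP and ωB97M-V/def2-TZVP this step's barrier moves by +2.2 kcal/mol: from 11.3 kcal/mol to 13.5 kcal/mol. The 70 steps of its class computed alike show +2.2 kcal/mol in the median for that change, eight of ten between +1.6 kcal/mol and +2.9 kcal/mol: this step lies inside that span. For a next step of this class computed alike: add the class's median to the barrier at M06-2X/def2-TZVP and allow for 0.7 kcal/mol: in eight of ten or more of these steps the sum lay that near the barrier at ωB97M-V/def2-TZVP. For this step too the sum came within the allowance: 13.5 kcal/mol, 0.0 kcal/mol from its barrier at ωB97M-V/def2-TZVP; without the median added the miss is 2.2 kcal/mol; this step is one of the 70 steps counted.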